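In the six-membered ring `[cH:3]1[cH:1][n:2][n:9][cH:11][n:7]1`, C11 stands between N9 and N7, while C1 has N2 on one side and C3 on the other. N2 and N9 are joined to each other, so the ring holds three nitrogens. In the partner `CNC(=O)[CH:5]=[CH2:6]`, C5 carries the amide group and C6 is the methylene end of the double bond C6-C5. The step as drawn is `[cH:3]1[cH:1][n:2][n:9][cH:11][n:7]1.CNC(=O)[CH:5]=[CH2:6]>>CNC(=O)[C@H:5]1[C@H:11]2[N:9]=[N:2][C@H:1]([CH:3]=[N:7]2)[CH2:6]1`. Two bonds form, C1-C6 and C11-C5, and C6-C5 drops to a single bond. In the drawn product N2 and N9 are joined by a double bond, and so are C3 and N7. The step drawn here, read from left to right, is a Diels-Alder reaction of an azine with an alkene or allene.

The forecaster reasoned that both partners were electron-poor, so the electronic match should be weak. The forecaster thought that this weak match should show in the barrier. The forecaster judged that the weak match and the loss of the ring's delocalised bonding should place the transition state roughly midway. The forecaster reasoned that C11 between its two nitrogens was the most electron-deficient terminus of the ring. The forecaster expected C11-C5 to be the more developed bond, and it expected C1-C6 to lag behind. The forecaster also expected both bonds to be partly formed at the saddle point. One continuous stage with no intermediate was what the forecaster expected of the path.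

Unless something else is named, barriers are counted from the complex of the two partners and given in electronic energy, in the gas phase, at B3LYP-D3(BJ)/def2-SVP. The bond orders are of Wiberg's kind, in the IAO basis. The bonds to follow are C1-C6 and C11-C5. 4% of the way along the stretch of the path in which the bonds change, the electronic energy at B3LYP-D3(BJ)/def2-SVP in the gas phase lies 8.2 kcal/mol above the complex of the two partners; C1-C6 measures 2.62 Å (bond order 0.06), C11-C5 measures 2.62 Å (0.06).

Where does the transition state lie? The transition state is reached at 54% of the stretch of the path in which the bonds change. The blind forecast that the transition state would be central holds: the two forming bonds have made 43% of their change in bond order at the transition state, on average: by that measure (under 40% early, over 60% late) it is central; where it lies on the way, in per cent of the stretch, is another measure.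

How do C1-C6 and C11-C5 stand against each other at that saddle point? C1-C6 and C11-C5 are about equally far along at the transition state. On the sequence along the path, the blind forecast that C11-C5 would change before C1-C6 along the path stays open: the calculation does not settle it.

How high is the saddle point? A barrier of 22.3 kcal/mol in electronic energy above the complex of the two partners at ωB97M-V/def2-TZVP//B3LYP-D3(BJ)/def2-SVP in the gas phase is what the calculation assigns to it. The path's own profile shows a barrier of 20.5 kcal/mol in electronic energy above the complex of the two partners at B3LYP-D3(BJ)/def2-SVP in the gas phase. The blind forecast of 23.0 kcal/mol for the barrier in electronic energy above the complex of the two partners at B3LYP-D3(BJ)/def2-SVP in the gas phase proved 2.5 kcal/mol too high.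

As for the form of the profile, the blind forecast that the path would run in one stage holds: the path has a single stage. The same two bonds, C1-C6 and C11-C5, can be read again on the product side of the saddle point. 95% of the way along the stretch of the path in which the bonds change, the electronic energy at B3LYP-D3(BJ)/def2-SVP in the gas phase lies 2.1 kcal/mol below the complex of the two partners; C1-C6 measures 1.67 Å (bond order 0.89), C11-C5 measures 1.73 Å (0.84).

At 95% of that stretch the path is not yet at its end: the energy there lies 8.0 kcal/mol above the minimum at the product end of the path. The calculation gives a reaction energy of -10.1 kcal/mol in electronic energy between the minima at the two ends of the path at B3LYP-D3(BJ)/def2-SVP in the gas phase.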